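Trust only what is drawn, and look at that first: `CC(C)C[N:2](C)C.N#C[CH2:7][Br:6]>>CC(C)C[N+:2](C)(C)[CH2:7]C#N.[Br-:6]`. N2 carries two methyl groups and an isobutyl group. C7 is a methylene carbon that holds the cyano group and Br6. One bond forms, N2-C7, and one breaks, C7-Br6. The nitrogen is neutral on the left and bears a formal positive charge on the right, while Br6 ends up as a free anion.

The step drawn here, read from left to right, is a Menshutkin reaction (an amine with an alkyl halide).

What can the structures alone promise? The forecaster reasoned that N2 would attack C7 from the back side. It argued that the making and the breaking would be coupled through a single saddle with no intermediate. The path should then run in one continuous stage. The cyano group next to C7 should stabilize the partly negative carbon at the saddle, and bromide should be a good leaving group. The isobutyl arm should add some cost, but the forecaster judged the amine still competent as a nucleophile. The forecaster concluded that the barrier would stay well below that of an ordinary alkyl halide. Separating charge should be costly, so the forecaster expected N2 to come close and build up positive charge before C7-Br6 lets go. The forecaster inferred that N2-C7 would change before C7-Br6. The forecaster judged the transition state to be central.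

Each of these claims now has to face the calculation. What follows is electronic energy at B3LYP-D3(BJ)/ma-def2-SVP (with p functions on hydrogen) in a conductor-like polarizable continuum model of acetonitrile wherever nothing else is named, with each barrier counted from the complex of the two partners; the geometries were optimised in that medium too. By bond order is meant the Wiberg bond order in the IAO basis, by charge the IAO charge.

How many stages does the path have? The blind forecast that the path would run in one stage holds: the path has a single stage.

Where do N2, C7 and Br6 stand on the way up? At 26% of the stretch of the path in which the bonds change the electronic energy at B3LYP-D3(BJ)/ma-def2-SVP (with p functions on hydrogen) in a conductor-like polarizable continuum model of acetonitrile is 6.1 kcal/mol above the complex of the two partners, with N2-C7 at 2.38 Å (bond order 0.20), C7-Br6 at 2.28 Å (0.66).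

And where exactly is the saddle? The transition state comes at 38% of the stretch of the path in which the bonds change. The blind forecast that the transition state would be central does not hold: judged by how far the bond changes have come, the transition state is early.

How high is it? The climb comes out as a barrier of 7.0 kcal/mol in electronic energy above the complex of the two partners at B3LYP-D3(BJ)/ma-def2-SVP (with p functions on hydrogen) in a conductor-like polarizable continuum model of acetonitrile. Beside it stands a barrier of 13.6 kcal/mol in electronic energy above the complex of the two partners at ωB97M-V/def2-TZVP//B3LYP-D3(BJ)/ma-def2-SVP (with p functions on hydrogen) in a conductor-like polarizable continuum model of acetonitrile. The blind forecast of 16.0 kcal/mol for the barrier in electronic energy above the complex of the two partners at B3LYP-D3(BJ)/ma-def2-SVP (with p functions on hydrogen) in a conductor-like polarizable continuum model of acetonitrile came out 9.0 kcal/mol too high.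

Now the sequence of the two bonds. The blind forecast that N2-C7 would change before C7-Br6 along the path has the numbers leaning against it: the bond orders put the breaking of C7-Br6 ahead, though not by enough on every measure for a firm call.

How much of C7-Br6 remains further along, and what has N2 made of its contact with C7? At 77% of the stretch of the path in which the bonds change the electronic energy at B3LYP-D3(BJ)/ma-def2-SVP (with p functions on hydrogen) in a conductor-like polarizable continuum model of acetonitrile is 4.7 kcal/mol below the complex of the two partners, with N2-C7 at 1.85 Å (bond order 0.70), C7-Br6 at 2.73 Å (0.14). At 77% of that stretch the path is not yet at its end: the energy there lies 21.1 kcal/mol above the minimum at the product end of the path. The calculation finds a -25.8 kcal/mol reaction energy in electronic energy between the minima at the two ends of the path at B3LYP-D3(BJ)/ma-def2-SVP (with p functions on hydrogen) in a conductor-like polarizable continuum model of acetonitrile.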